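What can I say about this barrier before anything is computed for this molecule? I start with the drawings and go from there.

The reactant is `C#C[C@@H]1N[C@@H]1C`. I read a ring of three atoms: one nitrogen and two carbons. One ring carbon carries an ethynyl group. The other ring carbon carries a methyl group and a hydrogen. With labels the step reads `C#C[C@@H]1[NH:1][C@@H:4]1C>>C#C[C@@H]1[NH2+:1][C-:4]1C`. The nitrogen is N1. The carbon with the methyl group is C4, and its hydrogen is H4. N1 and C4 are direct neighbours in the ring.

Now the product, `C#C[C@@H]1[NH2+:1][C-:4]1C`. The ring is still there. N1 now carries two hydrogens and a formal positive charge. C4 has given up its hydrogen and is drawn with a formal negative charge. I commit to the bond list. N1-H4 forms. C4-H4 breaks. One hydrogen moves from one atom to its neighbour, so the reacting atoms N1, H4 and C4 close a ring of three atoms at the transition state.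

Next I look for company. To which group of reactions does this step belong, and over how many of them do I count?

The members of the class share this much: N1-H4 forms, and C4-H4 breaks, from one reactant molecule, in the data set of Grambow, Pattanaik and Green, computed anew at B3LYP-D3(BJ)/def2-SVP. Nothing else is shared by rule. The numbers of the class are counted over 52 of the reactions of this class from the data set of Grambow, Pattanaik and Green that we have computed anew, drawn by lot, each with a path of our own that joins its two ends.

Before I touch an energy I fix the convention: unless something else is named, an energy here is an electronic energy at ωB97M-V/def2-TZVP on geometries from B3LYP-D3(BJ)/def2-SVP in the gas phase, and a barrier is counted from the minimum at the reactant end of the path.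

How high do such barriers lie? My anchor is a median barrier of the class of 75.6 kcal/mol in electronic energy above the minimum at the reactant end of the path. Toward the upper end of the spread I find a 90th-percentile barrier of the class of 88.3 kcal/mol. The same count gives a median reaction energy of the class of 51.0 kcal/mol in electronic energy.

Now the estimate for my own molecule. The class card's estimate of 75.8 kcal/mol for the barrier in electronic energy above the minimum at the reactant end of the path at ωB97M-V/def2-TZVP//B3LYP-D3(BJ)/def2-SVP in the gas phase, made without this reaction, came out 7.3 kcal/mol too high. How far can I trust a card of this sort? The test of the card on its own reactions gives a mean absolute error of 8.9 kcal/mol for the card's own estimate of the barrier in electronic energy (the median of the other members), each member left out in turn.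

Then the case itself. For this ring the calculation finds a barrier of 68.5 kcal/mol in electronic energy above the minimum at the reactant end of the path at ωB97M-V/def2-TZVP//B3LYP-D3(BJ)/def2-SVP in the gas phase. Where does the path end? The charge-separated product comes with a reaction energy of 53.5 kcal/mol in electronic energy between the minima at the two ends of the path at ωB97M-V/def2-TZVP//B3LYP-D3(BJ)/def2-SVP in the gas phase. As for the place of the saddle point on the path, this is a central transition state.

The lengths remain. What does the class offer for the two bonds to H4? The count has a 10th-percentile N1-H4 length of 1.12 Å at the transition states of the class. For the other bond the range runs from a 10th-percentile C4-H4 length of 1.35 Å to a 90th-percentile C4-H4 length of 1.57 Å.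

I go bond by bond. For the nitrogen side, the class card's estimate of 1.18 Å for N1-H4 at the transition state, made without this reaction, came out 0.01 Å too short. For the carbon side, the class card's estimate of 1.39 Å for C4-H4 at the transition state, made without this reaction, came out 0.01 Å too long. The optimised saddle point of this reaction has 1.19 Å for N1-H4 and 1.38 Å for C4-H4 at the transition state.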